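The question is which bonds change in `CC[N:7]=[N+:1]=[N-:6].COC(=O)[C:9]#[N:2]>>CC[n:7]1[n:1][n:6][n:2][c:9]1C(=O)OC` and how high its barrier is. An ethyl group sits on N7 of the azide `CCN=[N+]=[N-]`, and a methyl ester group sits on C9 of the nitrile `COC(=O)C#N`. The step drawn here, read from left to right, is a 1,3-dipolar cycloaddition of an organic azide to a cyano group.

In the azide, N7 is joined to the central N1, which bears a formal positive charge, and N1 is joined to the terminal N6, which bears a formal negative charge. In the nitrile, the ester carbon on C9 holds a carbonyl oxygen and a methoxy group. C9 is triply bonded to N2, and N2 bears nothing else. Two bonds form in this step: N7-C9 joins the ethyl-bearing azide nitrogen to the cyano carbon, and N6-N2 joins the terminal azide nitrogen to the cyano nitrogen. C9-N2 is triple in the nitrile and a ring bond in the product. What is new in the product `CC[n:7]1[n:1][n:6][n:2][c:9]1C(=O)OC` is a five-membered ring of four nitrogens and one carbon, in which N7 bears the ethyl group, C9 bears the ester group, and the other three nitrogens bear no substituent and no formal charge.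

Both barriers count from the separated molecules, at B3LYP-D3(BJ)/def2-SVP in the gas phase, with geometries and harmonic frequencies of that level; in this class two molecules meet at the saddle point. Zero-point energy is what a molecule's vibrations keep at absolute zero; a barrier takes in its change from starting point to saddle point. This step's correction, +0.9 kcal/mol, is the barrier with zero-point energy, 14.8 kcal/mol, less the electronic barrier, 13.9 kcal/mol. Among 31 steps of this class the correction runs from +0.7 kcal/mol to +1.1 kcal/mol in four cases of five, with +0.9 kcal/mol as its median; the step told here lies inside that range. With only the electronic barrier of a further step in hand: add 0.9 kcal/mol, keep 0.2 kcal/mol as margin; at least four of five counted steps lay inside. 13.9 kcal/mol plus 0.9 kcal/mol makes 14.8 kcal/mol; computed: 14.8 kcal/mol; the gap, 0.0 kcal/mol, lies inside the margin.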